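On seeing `CC(=O)O[C:6]1=[CH:8]CCC1.C[C:7](=[O:5])[O:10][OH:1]>>CC(=O)O[C@:6]12CCC[C@H:8]1[O:1]2.C[C:7]([OH:5])=[O:10]`, the forecaster thought of the ester group on C6 and of the push it would give the double bond. The step drawn here, read from left to right, is an epoxidation of an alkene by a peracid (the Prilezhaev reaction). Partner A is `CC(=O)O[C:6]1=[CH:8]CCC1`, which bears C6 and C8, and partner B is `C[C:7](=[O:5])[O:10][OH:1]`, which bears O1, H1, O5, C7 and O10. The drawing fixes what has to change: C6-O1, C8-O1 and H1-O5 form, while O1-H1 and O1-O10 break.

What, then, has to be known? Which alkene carbon would sit closer to O1? The forecaster reasoned that lone-pair donation from the ester oxygen would make C8 the electron-rich end of the double bond. O1 should then stand closer to C8 and at a clearly longer distance from C6. Positive character building at C6 would be carried by its own oxygen substituent. Where would the proton be at that moment? The forecaster expected H1 to stay mainly on O1, with only a long contact to O5. How high would the climb be, and how far along would the saddle point stand? The forecaster judged the ester oxygen a moderate donor. From that it inferred a barrier above the complex of the two partners. The saddle point should come early and resemble the reactants, with the peroxide bond only partly stretched.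

Each of these questions needs its own number, and geometry is the place to start. Take the contact at C8. The optimised saddle point has C8-O1 measuring 2.09 Å at the transition state. The forecast of 2.02 Å for C8-O1 was 0.07 Å too short, which counts as a hit. C8-O1 at the transition state, 2.09 Å, is shorter than C6-O1, 2.28 Å.

What of the proton? The calculation places it with H1-O5 measuring 1.69 Å at the transition state. The forecast of 1.55 Å for H1-O5 was 0.14 Å too short. O1-H1 at the transition state, 1.00 Å, is shorter than H1-O5, 1.69 Å. And the peroxide link? The path carries O1-O10 measuring 1.43 Å at the reactant end of the path and O1-O10 measuring 1.81 Å at the transition state.

Energies come in only now, and their terms must be fixed beforehand. The level is ωB97M-V/def2-TZVP//B3LYP-D3(BJ)/def2-SVP in the gas phase, the energies are given in enthalpy and a barrier is counted from the complex of the two partners, unless something else is named. What does the whole step amount to? It comes to a reaction energy of -54.6 kcal/mol at ωB97M-V/def2-TZVP//B3LYP-D3(BJ)/def2-SVP in the gas phase, in enthalpy, between the minima at the two ends of the path. Where does the cost of reaching the saddle point sit? The electronic distortion energy of partner B at B3LYP-D3(BJ)/def2-SVP in the gas phase, 24.7 kcal/mol, is larger than that of partner A, 2.9 kcal/mol. How much does the height above the complex depend on the method? The barrier in enthalpy above the complex of the two partners in the gas phase, always with the saddle point and the minima on both sides as optimised at B3LYP-D3(BJ)/def2-SVP, comes to 16.6 kcal/mol at B3LYP-D3(BJ)/def2-SVP, 27.3 kcal/mol at M06-2X/6-311+G(d,p), 28.9 kcal/mol at M06-2X/6-31G(d), 23.6 kcal/mol at ωB97X-D/def2-TZVP and 24.3 kcal/mol at ωB97M-V/def2-TZVP. The blind forecast of 13.5 kcal/mol for the barrier in enthalpy above the complex of the two partners at ωB97M-V/def2-TZVP//B3LYP-D3(BJ)/def2-SVP in the gas phase was 10.8 kcal/mol too low.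

What remains is how far the bonds have come, and that needs a definition. By bond order is meant the Wiberg bond order in the IAO basis, by charge the IAO charge, at B3LYP-D3(BJ)/def2-SVP. On the shape of the route, the path runs in one stage. Has charge moved between the partners? Partner A has given up 0.36 e of charge at the transition state, and partner B has taken up 0.36 e of charge at the transition state. And the bonds themselves? O1-O10 stands at 45% of its change in bond order at the transition state, C8-O1 stands at 33% of its change in bond order and O1-H1 stands at 2% of its change in bond order. The several forming and breaking bonds have made 23% of their change in bond order on average. The blind forecast that the transition state would be early holds: the transition state is early.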